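How far along its path has this step come when it reaches its saddle point, and how does that compare with other steps of its kind?

Let us begin at the reactant end of the path, before any bond has started to change, with the two molecules as drawn: `COc1ccc([C:9]#[N+:8][CH2-:1])cc1.CO[CH:4]=[CH2:3]>>COc1ccc([C:9]2=[N:8][CH2:1][CH2:3][C@@H:4]2OC)cc1`. The step drawn here, read from left to right, is a 1,3-dipolar cycloaddition of a nitrile ylide to an alkene.

Take the left-hand molecule slowly, atom by atom. Its chain starts at C1, a methylene end with a formal negative charge. C1 is bonded to N8, which holds a formal positive charge, and N8 is joined by a triple bond to C9. C9 bears a benzene ring, and that ring has a methoxy group para to C9. C1 bears two hydrogens and no other group.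

Now the partner. C3 and C4 are the two carbons of its double bond. C3 is a methylene end with two hydrogens. C4 bears one hydrogen and a methoxy group, attached through its oxygen. Each molecule therefore offers one reacting carbon with a group on it and one with hydrogens alone: C9 and C4 carry groups, while C1 and C3 are the methylene carbons.

Read across the arrow to see what must happen. Two bonds form: C9-C4 joins the two carbons that carry groups, and C1-C3 joins the two methylene carbons. C4-C3 drops to a single bond. No bond breaks outright, since every pair of atoms bonded on the left stays bonded on the right. C1-N8 is drawn as a single bond on both sides of the arrow. Between N8 and C9 the product shows a double bond, and neither nitrogen nor any carbon has a formal charge there.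

Going round the new ring from C9, one passes N8, C1, C3 and C4, and then returns to C9. The product has a five-membered ring of one nitrogen and four carbons. The benzene ring with its methoxy group remains on C9, and the other methoxy group remains on C4, which is now directly bonded to C9. C4 is drawn as a stereocentre, with a single configuration shown.

Counted from the complex of the two partners, the energies are electronic, at B3LYP-D3(BJ)/def2-SVP in the gas phase; how far a bond has come is measured by the share made of its change in Wiberg bond order from end to end of the path. 11.5 kcal/mol up to the saddle point, -61.1 kcal/mol from end to end of the path. At the saddle point C9-C4 measures 2.35 Å (bond order 0.26) and C1-C3 measures 2.49 Å (bond order 0.26). There the two forming bonds have come 26% of their way on the mean; in its class, 166 steps computed alike, the median is 23% and eight of ten lie between 17% and 27%: this step lies at the upper edge of that span, within a point of its end. Cut in two at their median reaction energy, -61.9 kcal/mol, these steps part so: the more downhill half has its saddle points at a median of 22%, the other half at 24%: in this class the bonds have come less far at the saddle points of the more downhill steps; this step is of the less downhill half. Its class beside two others computed alike, in the order of their median reaction energies; each gives that median and the median of how far the bonds have come at the saddle points: this step's own class, 166 steps: -61.9 kcal/mol, 23%; 142 steps of the kind a loss of carbon dioxide from a beta-lactone ([2+2] cycloreversion to an alkene): -14.7 kcal/mol, 59%; 509 steps of the kind a Cope rearrangement: -2.0 kcal/mol, 49%. A next step of this step's class has 6 points to allow for around the class's median: eight of ten or more of its steps keep within that; less far the more downhill that next step is. For steps of this kind the more reliable ωB97M-V/def2-TZVP puts the reaction energy about 8 kcal/mol lower than B3LYP-D3(BJ)/def2-SVP does, which would make it about -69 kcal/mol for this step. At ωB97M-V/def2-TZVP the median reaction energy for this step's class would be about -70 kcal/mol in place of -61.9 kcal/mol.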